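Take the step as drawn: `CO[C@H:3]1[CH:2]=[C:6](Cl)[C:1]1=O>>CO/[CH:3]=[CH:2]/[C:6](Cl)=[C:1]=O`. A methoxy group and a hydrogen sit on C3, and C3 is bonded to the carbonyl carbon C1. Chlorine sits on C6, the other ring neighbour of C1, and C6 is joined to C2 by the double bond of the ring. The reactant holds a four-membered ring; the product is an open chain. What has to change for one to become the other? Setting the two sides against each other, C1-C3 breaks. C1-C6 rises to a double bond, C2-C3 rises to a double bond, and C6-C2 drops to a single bond. As drawn, from left to right, this step is an electrocyclic ring opening of a cyclobutenone to a vinylketene.

The drawing ends there. What has to be known next is the height of the saddle point between these two minima, and a careful reader asks at once whose number that is. The saddle point and the minima on both sides were optimised at B3LYP-D3(BJ)/def2-SVP; every other level here is a single point on those geometries. How far does the barrier depend on the level chosen, and in which direction does each shift go? Barriers are counted from the reactant at its lowest located minimum; unless something else is named they are given in electronic energy, in the gas phase, at B3LYP-D3(BJ)/def2-SVP.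

Two further levels stand beside the geometry's own, and each has to be asked what it does to the barrier. Set against B3LYP-D3(BJ)/def2-SVP, M06-2X/6-311+G(d,p)//B3LYP-D3(BJ)/def2-SVP raises the barrier, counted from the reactant at its lowest located minimum, by 4.2 kcal/mol, both in electronic energy in the gas phase. The same question goes to the remaining level. Set against B3LYP-D3(BJ)/def2-SVP, PBE0-D3(BJ)/def2-TZVP//B3LYP-D3(BJ)/def2-SVP raises the barrier, counted from the reactant at its lowest located minimum, by 2.1 kcal/mol, both in electronic energy in the gas phase. Those are differences. What are the barriers themselves? With the saddle point and the minima on both sides kept as optimised at B3LYP-D3(BJ)/def2-SVP, the barrier in electronic energy above the reactant at its lowest located minimum in the gas phase comes to 22.2 kcal/mol at B3LYP-D3(BJ)/def2-SVP, 26.3 kcal/mol at M06-2X/6-311+G(d,p) and 24.2 kcal/mol at PBE0-D3(BJ)/def2-TZVP.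

One question is still open: where does the open chain lie against the ring? For the two end points, the calculation gives a reaction energy of -1.7 kcal/mol in electronic energy between the separate, relaxed molecules of the two sides at B3LYP-D3(BJ)/def2-SVP in the gas phase. Next comes a reaction energy of 0.4 kcal/mol in electronic energy between the separate, relaxed molecules of the two sides at M06-2X/6-311+G(d,p)//B3LYP-D3(BJ)/def2-SVP in the gas phase. The remaining figure is a reaction energy of 2.5 kcal/mol in electronic energy between the separate, relaxed molecules of the two sides at PBE0-D3(BJ)/def2-TZVP//B3LYP-D3(BJ)/def2-SVP in the gas phase.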